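In `CC(=O)[N-:6][N+:4](C)=[CH2:9]` the methylene carbon C9 sits on N4, which also bears a methyl group, and N6, next to N4, carries an acetyl group. The alkyne `N#CC[C:3]#[CH:1]` has a terminal carbon C1 with its hydrogen and an internal carbon C3 that bears the cyanomethyl group. In `C1COC([C:3]#[CH:1])O1` the same C3 bears the 1,3-dioxolan-2-yl group.

What has to happen? The cyanomethyl member runs as `CC(=O)[N-:6][N+:4](C)=[CH2:9].N#CC[C:3]#[CH:1]>>CC(=O)[N:6]1[N:4](C)[CH2:9][C:3](CC#N)=[CH:1]1`, the other as `CC(=O)[N-:6][N+:4](C)=[CH2:9].C1COC([C:3]#[CH:1])O1>>CC(=O)[N:6]1[N:4](C)[CH2:9][C:3](C2OCCO2)=[CH:1]1`. Two bonds form, C9-C3 and N6-C1. The product of each reaction holds a five-membered ring. The group that varies stands on C3, an atom that gains a bond.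

What should a group in that position do? The forecaster reasoned that both groups join C3 through a saturated carbon, so neither could conjugate with the triple bond. The forecaster judged the inductive pull of the two groups to be close. The forecaster thought the branched dioxolane ring would stand in the way of C9 as it approached C3. The slender cyanomethyl chain should swing its cyano arm aside at almost no cost. The forecaster expected the cyanomethyl member to have the lower barrier, and it guessed the size of the gap.

Unless something else is named, barriers are counted from the complex of the two partners and given in electronic energy, in the gas phase, at ωB97M-V/def2-TZVP//B3LYP-D3(BJ)/def2-SVP. On the order of the two members, the blind forecast that the cyanomethyl member would have the lower barrier does not hold: the barrier in electronic energy above the complex of the two partners at ωB97M-V/def2-TZVP//B3LYP-D3(BJ)/def2-SVP in the gas phase for the 1,3-dioxolan-2-yl member, 12.6 kcal/mol, is lower than that for the cyanomethyl member, 14.6 kcal/mol. The blind forecast of 1.3 kcal/mol for the gap by which the cyanomethyl member would lie below the other, both barriers taken in electronic energy above the complex of the two partners at ωB97M-V/def2-TZVP//B3LYP-D3(BJ)/def2-SVP in the gas phase, came out 3.3 kcal/mol too large.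

What does the change do to the barrier? In the calculation, the barrier in electronic energy above the complex of the two partners at ωB97M-V/def2-TZVP//B3LYP-D3(BJ)/def2-SVP in the gas phase of the 1,3-dioxolan-2-yl member lies 2.0 kcal/mol below that of the cyanomethyl member.

How far has each forming bond come at the transition state? Here by bond order is meant the Wiberg bond order in the IAO basis, by charge the IAO charge, at B3LYP-D3(BJ)/def2-SVP. The bond that reaches the substituted carbon, C9-C3, is the one to ask about, and then N6-C1 at the terminal carbon. At the transition state of the cyanomethyl member, C9-C3 and N6-C1 are about equally far along, and at the transition state of the 1,3-dioxolan-2-yl member, C9-C3 and N6-C1 are about equally far along. The transition state is early in both members.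

What do the two members show across the reacting atoms? Set side by side, the two members are about the same in the mean share of their change in bond order that the two forming bonds have made, the charge on C9, the charge on N6, the charge on C1 and the synchronicity, all at the transition state. At the carbon that carries the varied group, the optimised structures have C3 with a charge of -0.10 e at the transition state of the cyanomethyl member, beside C3 with a charge of -0.12 e at the transition state of the 1,3-dioxolan-2-yl member.

Where does the step end? At the far end of the path, the reaction energy in electronic energy between the minima at the two ends of the path at ωB97M-V/def2-TZVP//B3LYP-D3(BJ)/def2-SVP in the gas phase for the 1,3-dioxolan-2-yl member, -62.5 kcal/mol, is lower than that for the cyanomethyl member, -59.7 kcal/mol.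

One last pair of barriers remains. The cyanomethyl member also has a barrier of 10.9 kcal/mol in electronic energy above the complex of the two partners at B3LYP-D3(BJ)/def2-SVP in the gas phase for the cyanomethyl member. The 1,3-dioxolan-2-yl member has a barrier of 9.1 kcal/mol in electronic energy above the complex of the two partners at B3LYP-D3(BJ)/def2-SVP in the gas phase for the 1,3-dioxolan-2-yl member.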